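How high is the barrier of the step below at each level of theory, and how far does each number differ from the one at the level that supplied the geometries?

In the reactant `CO[C:3]1=[N:2][C@H:5](C2OCCO2)[CH2:4]1` a methoxy group sits on C3, the ring carbon joined to N2 by the double bond. C5, the other neighbour of N2 in the four-membered ring, carries one hydrogen and a five-membered ring with two oxygen atoms, attached through the carbon between those oxygens. C4 is a methylene group that links C3 and C5 and closes the ring. Neither the methoxy group nor the five-membered ring has a bond on the list of changes. The product as drawn is `CO[C:3](/[N:2]=[CH:5]\C1OCCO1)=[CH2:4]`, an open chain in which C4 stands at the end as a methylene group. C4-C5 breaks. C4-C3 rises to a double bond, N2-C5 rises to a double bond, and C3-N2 drops to a single bond.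

The step drawn here, read from left to right, is a four-electron ring opening of a 1-azetine.

The saddle point and the minima on both sides were optimised at B3LYP-D3(BJ)/def2-SVP. Each other level here is a single point on those structures. What barrier does each level give for this step, and how far does each stand from the number at the level of the geometries? What follows is electronic energy at B3LYP-D3(BJ)/def2-SVP in the gas phase wherever nothing else is named, with each barrier counted from the reactant at its lowest located minimum. Keeping the structures of the saddle point and of the minima on both sides as B3LYP-D3(BJ)/def2-SVP gave them, the barrier in electronic energy above the reactant at its lowest located minimum in the gas phase is 40.7 kcal/mol at B3LYP-D3(BJ)/def2-SVP, 39.9 kcal/mol at B3LYP/6-31G(d), 42.0 kcal/mol at PBE0-D3(BJ)/def2-TZVP, 43.4 kcal/mol at ωB97M-V/def2-TZVP, 45.1 kcal/mol at ωB97X-D/6-311+G(d,p) and 44.5 kcal/mol at ωB97X-D/def2-TZVP.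

Now the reaction energies, with the drawn product set against the drawn reactant. The step as drawn carries an 8.0 kcal/mol reaction energy in electronic energy between the separate, relaxed molecules of the two sides at B3LYP-D3(BJ)/def2-SVP in the gas phase. The first single point brings a 9.1 kcal/mol reaction energy in electronic energy between the separate, relaxed molecules of the two sides at B3LYP/6-31G(d)//B3LYP-D3(BJ)/def2-SVP in the gas phase. Next comes a 13.2 kcal/mol reaction energy in electronic energy between the separate, relaxed molecules of the two sides at PBE0-D3(BJ)/def2-TZVP//B3LYP-D3(BJ)/def2-SVP in the gas phase. After that stands a 12.8 kcal/mol reaction energy in electronic energy between the separate, relaxed molecules of the two sides at ωB97M-V/def2-TZVP//B3LYP-D3(BJ)/def2-SVP in the gas phase. The two remaining single points share one name and differ in basis set. One of them brings a 14.1 kcal/mol reaction energy in electronic energy between the separate, relaxed molecules of the two sides at ωB97X-D/6-311+G(d,p)//B3LYP-D3(BJ)/def2-SVP in the gas phase. The other brings a 13.4 kcal/mol reaction energy in electronic energy between the separate, relaxed molecules of the two sides at ωB97X-D/def2-TZVP//B3LYP-D3(BJ)/def2-SVP in the gas phase.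

What remains is the size of each shift in the barrier, taken in the same order. For this saddle point, in electronic energy in the gas phase, the change from B3LYP-D3(BJ)/def2-SVP to B3LYP/6-31G(d)//B3LYP-D3(BJ)/def2-SVP moves the barrier, counted from the reactant at its lowest located minimum, by 0.8 kcal/mol, which counts as about the same. Turning to the next single point, in electronic energy in the gas phase, the change from B3LYP-D3(BJ)/def2-SVP to PBE0-D3(BJ)/def2-TZVP//B3LYP-D3(BJ)/def2-SVP raises the barrier, counted from the reactant at its lowest located minimum, by 1.4 kcal/mol. Then, in electronic energy in the gas phase, the change from B3LYP-D3(BJ)/def2-SVP to ωB97M-V/def2-TZVP//B3LYP-D3(BJ)/def2-SVP raises the barrier, counted from the reactant at its lowest located minimum, by 2.7 kcal/mol. For the first of the pair that share a name, in electronic energy in the gas phase, the change from B3LYP-D3(BJ)/def2-SVP to ωB97X-D/6-311+G(d,p)//B3LYP-D3(BJ)/def2-SVP raises the barrier, counted from the reactant at its lowest located minimum, by 4.5 kcal/mol. For the second of that pair, in electronic energy in the gas phase, the change from B3LYP-D3(BJ)/def2-SVP to ωB97X-D/def2-TZVP//B3LYP-D3(BJ)/def2-SVP raises the barrier, counted from the reactant at its lowest located minimum, by 3.8 kcal/mol.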